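Look at what the two paths share, and keep that in view all the way through. You start from the same two molecules, `CC[CH:4]=[N+:2]=[N-:1]` and `CCO[C:3]#[CH:8]`. On the diazo side, C4 carries the ethyl group and is bonded to N2, and N2 is bonded to the terminal N1. On the alkyne side, a triple bond joins C3, which carries the ethoxy group, to C8, which carries hydrogen. Either way, C4 and N1 each take up a new bond to the alkyne, and the reacting atoms form a ring of five atoms at the transition state. In each product C4-N2 drops to a single bond, and C3 and C8 are joined by a double bond.

What differs, then? It is which alkyne carbon meets which end of the diazo unit. On the substituted carbon at carbon path, `CC[CH:4]=[N+:2]=[N-:1].CCO[C:3]#[CH:8]>>CCO[C:3]1=[CH:8][N:1]=[N:2][C@H:4]1CC`, C4-C3 forms and N1-C8 forms. On the substituted carbon at nitrogen path, `CC[CH:4]=[N+:2]=[N-:1].CCO[C:3]#[CH:8]>>CCO[C:3]1=[CH:8][C@H:4](CC)[N:2]=[N:1]1`, C4-C8 forms and N1-C3 forms, and the carbon with the ethoxy group ends up bonded to N1.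

That leaves you with three questions. How far have the new bonds come at each transition state? Which arrangement has the lower barrier? And what sets the two transition states apart?

For the bonds and charges that come next, the bond orders are of Wiberg's kind, in the IAO basis and the charges are IAO charges, at B3LYP-D3(BJ)/def2-SVP. Begin with the pair C4-C3 and N1-C8. How far has each come? C4-C3 has covered 29% of the way to its product bond order at the transition state of the substituted carbon at carbon path, and N1-C8 has covered 18% of the way to its product bond order. Now take the other pair, C4-C8 and N1-C3. C4-C8 has covered 28% of the way to its product bond order at the transition state of the substituted carbon at nitrogen path, and N1-C3 has covered 18% of the way to its product bond order. Where do the two saddle points stand between the two sides of the reaction? The transition state is early in both paths.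

Now for the energies: unless the sentence names something else, read every energy as electronic energy at ωB97M-V/def2-TZVP on geometries from B3LYP-D3(BJ)/def2-SVP in the gas phase and every barrier as measured from the separated molecules. How high are the two barriers? In the calculation, from the substituted carbon at nitrogen path to the substituted carbon at carbon path the barrier in electronic energy above the separated molecules at ωB97M-V/def2-TZVP//B3LYP-D3(BJ)/def2-SVP in the gas phase goes down by 2.9 kcal/mol, from 15.2 kcal/mol to 12.3 kcal/mol. That brings you to the verdict: the substituted carbon at carbon path is favoured over the substituted carbon at nitrogen path, of the paths computed. You can set the barriers side by side once more: the barrier in electronic energy above the separated molecules at B3LYP-D3(BJ)/def2-SVP in the gas phase on the substituted carbon at carbon path, 9.3 kcal/mol, is lower than that on the substituted carbon at nitrogen path, 11.2 kcal/mol. And the two products? One side of the fork has a reaction energy on the substituted carbon at carbon path of -68.9 kcal/mol in electronic energy between the separate, relaxed molecules of the two sides at ωB97M-V/def2-TZVP//B3LYP-D3(BJ)/def2-SVP in the gas phase. The other has a reaction energy on the substituted carbon at nitrogen path of -67.9 kcal/mol in electronic energy between the separate, relaxed molecules of the two sides at ωB97M-V/def2-TZVP//B3LYP-D3(BJ)/def2-SVP in the gas phase.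

What sets the two transition states apart? Go through the reacting atoms one at a time, and begin with the alkyne carbons. They carry 0.11 e on C3 at the transition state of the substituted carbon at carbon path and -0.37 e on C8. On the other path they carry 0.10 e on C3 at the transition state of the substituted carbon at nitrogen path and -0.34 e on C8. Turn then to the diazo unit. At C4, the charge on C4 at the transition state of the substituted carbon at nitrogen path, -0.11 e, and that at the transition state of the substituted carbon at carbon path, -0.13 e, are about the same. At N1, the charge on N1 at the transition state of the substituted carbon at carbon path, -0.09 e, is more positive than that at the transition state of the substituted carbon at nitrogen path, -0.15 e. Does the charge on N1 at the transition state go along with the barrier here?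

In this pair the lower barrier in electronic energy above the separated molecules at ωB97M-V/def2-TZVP//B3LYP-D3(BJ)/def2-SVP in the gas phase goes with the less negative charge on N1 at the transition state.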